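What sits on the reacting atoms of `C[Si](C)(C)[C:3]1=[CH:7][CH2:9]C[CH2:4]1>>C[Si](C)(C)[C:3]1=[CH:4]C[CH:9]=[CH:7]1.[H][H]`? A trimethylsilyl group stands on C3, one end of the ring double bond C3-C7. C4 is bonded to C3 and carries H4, while C9 is bonded to C7 and carries H9. A methylene group joins C4 to C9. The ring holds five atoms.

The step drawn here, read from left to right, is a loss of dihydrogen from a five-membered ring (a 1,4-elimination across the ring).

Which bonds change? Reading across the drawn sides, the new bond is H9-H4. H9-C9 and C4-H4 break, C9-C7 and C3-C4 each rise to a double bond, and C7-C3 drops to a single bond.

What should the step cost? The forecaster reasoned that two bonds to hydrogen are traded for one bond between the hydrogens and one extra carbon-carbon pi bond. It expected the conjugation of the new diene to repay little of that, and it expected no further payoff from the ring. The reaction should cost energy, and the silyl group should reduce that cost somewhat.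

How high should the saddle point stand? The forecaster reasoned that both bonds to hydrogen must stretch before the bond between H9 and H4 has formed. It expected a modest gain on the product side, and it thought the saddle point would lie above both minima.

Now to the calculation. What follows is electronic energy at ωB97M-V/def2-TZVP on geometries from B3LYP-D3(BJ)/def2-SVP in the gas phase wherever nothing else is named, with each barrier counted from the reactant at its lowest located minimum. Here the calculation gives a barrier of 64.2 kcal/mol in electronic energy above the reactant at its lowest located minimum at ωB97M-V/def2-TZVP//B3LYP-D3(BJ)/def2-SVP in the gas phase. The blind forecast of 63.0 kcal/mol for the barrier in electronic energy above the reactant at its lowest located minimum at ωB97M-V/def2-TZVP//B3LYP-D3(BJ)/def2-SVP in the gas phase came out 1.2 kcal/mol too low, which counts as a hit.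

Where else can the count start? The path itself offers one more zero, with a barrier of 64.2 kcal/mol in electronic energy above the minimum at the reactant end of the path at ωB97M-V/def2-TZVP//B3LYP-D3(BJ)/def2-SVP in the gas phase.

What do other levels make of the same geometries? With the saddle point and the minima on both sides kept as optimised at B3LYP-D3(BJ)/def2-SVP, the barrier in electronic energy above the reactant at its lowest located minimum in the gas phase comes to 60.5 kcal/mol at B3LYP-D3(BJ)/def2-SVP, 61.0 kcal/mol at PBE0-D3(BJ)/def2-SVP, 66.3 kcal/mol at ωB97X-D/6-311+G(d,p), 66.0 kcal/mol at ωB97X-D/def2-TZVP and 64.2 kcal/mol at ωB97M-V/def2-TZVP. Shift by shift, set against B3LYP-D3(BJ)/def2-SVP, PBE0-D3(BJ)/def2-SVP//B3LYP-D3(BJ)/def2-SVP moves the barrier, counted from the reactant at its lowest located minimum, by 0.5 kcal/mol, which counts as about the same, both in electronic energy in the gas phase. Next, set against B3LYP-D3(BJ)/def2-SVP, ωB97X-D/6-311+G(d,p)//B3LYP-D3(BJ)/def2-SVP raises the barrier, counted from the reactant at its lowest located minimum, by 5.8 kcal/mol, both in electronic energy in the gas phase. Then, set against B3LYP-D3(BJ)/def2-SVP, ωB97X-D/def2-TZVP//B3LYP-D3(BJ)/def2-SVP raises the barrier, counted from the reactant at its lowest located minimum, by 5.6 kcal/mol, both in electronic energy in the gas phase.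

One question remains: the cost of the whole step. The calculation ends on a reaction energy in electronic energy between the separate, relaxed molecules of the two sides at ωB97M-V/def2-TZVP//B3LYP-D3(BJ)/def2-SVP in the gas phase that comes to 32.5 kcal/mol. The blind forecast of 28.0 kcal/mol for the reaction energy in electronic energy between the separate, relaxed molecules of the two sides at ωB97M-V/def2-TZVP//B3LYP-D3(BJ)/def2-SVP in the gas phase came out 4.5 kcal/mol too low.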